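`c1coc([N+:7]([BH3-:1])=[CH2:4])c1`

Three groups sit on the nitrogen N7 of `c1coc([N+:7]([BH3-:1])=[CH2:4])c1`: a furan ring, bound through the ring carbon next to its oxygen; the boron atom B1, which carries three hydrogens, H1 among them; and the methylene end C4, double-bonded to N7. The product side is `c1coc([N:7]([BH2:1])[CH3:4])c1`. As drawn, from left to right, this step is a hydride shift from boron to carbon in the Lewis adduct of a borane and an imine. The step starts from the Lewis adduct of the borane and the imine, and the B-N bond stays; the saddle point and the path are computed here for that adduct alone, in the gas phase. As drawn, the reactant bears two formal charges, plus on N7 and minus on B1, and B1 has four bonds. The product is an aminoborane and bears no formal charge. Its new bond is H1-C4, and C4 is now the carbon of a methyl group on N7. The B1-H1 bond is lost, and B1 then has two hydrogens and three bonds. C4-N7 drops to a single bond. All energies are electronic energies in the gas phase; both levels are run on one set of geometries, from B3LYP-D3(BJ)/def2-SVP; reaction energies are differences between the reactant and the product, each at its lowest located minimum. For this step the calculation gives a reaction energy of -31.2 kcal/mol at B3LYP-D3(BJ)/def2-SVP and of -30.1 kcal/mol at B3LYP-D3(BJ)/def2-TZVP; the shift is +1.1 kcal/mol. Among the 90 steps counted for this class, the shift has a median of +1.3 kcal/mol, eight of ten from +0.9 kcal/mol to +1.6 kcal/mol; this step, one of those counted, lies inside that span. With a further step of this class in hand, the class's rule gives its reaction energy at B3LYP-D3(BJ)/def2-TZVP as the one at B3LYP-D3(BJ)/def2-SVP plus 1.3 kcal/mol, allowing 0.4 kcal/mol, as far as that span reaches from the median; that margin is on the change of level alone. On this step: -31.2 kcal/mol plus 1.3 kcal/mol gives -29.9 kcal/mol, against -30.1 kcal/mol at B3LYP-D3(BJ)/def2-TZVP; 0.2 kcal/mol apart, inside the margin.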